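`[CH:4]#[N+:2][S-:1].COC(=O)O[CH:6]=[C:5](C)C>>COC(=O)O[C@@H:6]1[CH:4]=[N:2][S:1][C:5]1(C)C`

`C[C:4]#[N+:2][S-:1].COC(=O)O[CH:6]=[C:5](C)C>>COC(=O)O[C@@H:6]1[C:4](C)=[N:2][S:1][C:5]1(C)C`

As drawn, from left to right, either reaction is a 1,3-dipolar cycloaddition of a nitrile sulfide to an alkene.

Same in both, the hydrogen member and the methyl member: the alkene partner and the bond changes. That alkene has the double bond C6-C5. C6 carries one hydrogen and an oxygen of a methyl carbonate group, and C5 carries two methyl groups. The other partner is a nitrile sulfide, the three-atom chain C4, N2, S1, drawn with a triple bond C4-N2, a positive charge on N2 and a negative charge on S1.

Two bonds form: C4-C6 and S1-C5. No bond breaks as drawn. C6-C5 drops to a single bond, and C4-N2, triple in the reactant, is a double bond in the product.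

The one change between the members is the group on C4: a hydrogen in the hydrogen member, a methyl group in the methyl member. It sits directly on a reacting atom. C4 is the carbon that takes on the new bond to C6.

Each product is a five-membered ring of one sulfur, one nitrogen and three carbons. In it, C6 keeps the carbonate oxygen, C5 keeps both methyl groups, and C4 holds the hydrogen or the methyl group of its member.

Both members' barriers are counted from the separated molecules; both media are asked on one set of geometries, optimised in the gas phase; which barrier is the lower is said only for gaps over 1.0 kcal/mol; every barrier below is an electronic energy at B3LYP-D3(BJ)/def2-SVP.

For the hydrogen member the barrier in the gas phase is 6.6 kcal/mol, for the methyl member it is 8.1 kcal/mol; the gap is 1.5 kcal/mol, and the lower barrier is the hydrogen member's.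

The barriers in a conductor-like polarizable continuum model of acetonitrile are 10.0 kcal/mol for the hydrogen member and 12.2 kcal/mol for the methyl member; the gap is 2.2 kcal/mol, and the lower barrier is the hydrogen member's.

Between the gas phase and the conductor-like model of acetonitrile the two barriers move by +3.4 kcal/mol (the hydrogen member) and +4.1 kcal/mol (the methyl member); taken as the methyl member's barrier less the hydrogen member's, the gap is +1.5 kcal/mol in the gas phase and +2.2 kcal/mol in the conductor-like model of acetonitrile, a move of 0.7 kcal/mol.

Over 522 counted pairs, made of 364 reactions of this class, the sizes of the moves have these medians: 2.9 kcal/mol for a barrier, 0.6 kcal/mol for a gap; for eight of ten gaps the move is 1.2 kcal/mol or less; counted over the 284 pairs whose gap is called in the gas phase: the same order in the conductor-like model of acetonitrile in 235, the other order in 1, too close to call in 48; this pair is one of those counted.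

For a further pair of this class, the gap in the conductor-like model of acetonitrile is usually found within 1.2 kcal/mol of the gap in the gas phase; against a gap's 0.6 kcal/mol, a barrier's own median move is 2.9 kcal/mol: twice as much or more; what is counted is how the change of medium carries through a pair, not the error of the continuum model.

With 0.7 kcal/mol, the move of this pair's gap lies within the 1.2 kcal/mol that eight of ten keep; the hydrogen member has the lower barrier in the gas phase and in the conductor-like model of acetonitrile alike: the order holds.

How often such an estimate holds was counted on some computed cases of the class; for further cases it may hold less often.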